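`O=[C:1]=[CH:9]Cl.FC(F)(F)[CH:5]=[O:6]`

Two bonds have to be made here, C9-C5 and C1-O6. Two further bonds lose their double character as drawn: C9-C1 drops to a single bond, and C5-O6 drops to a single bond. The first partner is the chlorinated ketene `O=[C:1]=[CH:9]Cl`. In it, C1 carries double bonds to its own oxygen and to C9, and C9 bears the chlorine and a hydrogen. The second partner is the aldehyde `FC(F)(F)[CH:5]=[O:6]`, in which C5 bears a hydrogen and the trifluoromethyl group and is double-bonded to O6.

Each new bond joins an atom of one partner to an atom of the other. C9 links to C5 and C1 links to O6, so the two partners become one ring. The product `O=[C:1]1[C@H:9](Cl)[C@H:5](C(F)(F)F)[O:6]1` is a four-membered lactone. The ring oxygen in it is O6, and C1 still carries its own oxygen as a carbonyl group outside the ring. The chlorine and the trifluoromethyl group stand on neighbouring ring carbons, C9 and C5.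

Four bond changes in one reaction leave several questions open. Does the path run through a single stage, or does an intermediate stand on it? How high is the barrier? Where on the path does the transition state lie? Do the two new bonds change together, or one after the other?

The numbers need a common footing: unless something else is named, an energy here is an electronic energy at B3LYP-D3(BJ)/def2-SVP in the gas phase, and a barrier is counted from the complex of the two partners. For the bonds, by bond order is meant the Wiberg bond order in the IAO basis, by charge the IAO charge.

The atoms to watch along the path are the two pairs that end up bonded, C9 with C5 and C1 with O6. 3% into the stretch of the path in which the bonds change, the electronic energy at B3LYP-D3(BJ)/def2-SVP in the gas phase stands at 7.9 kcal/mol above the complex of the two partners; C9-C5 is 2.49 Å long (bond order 0.08), C1-O6 is 2.52 Å long (0.03).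

The overall form of the path is the next matter. In the calculation, the path has a single stage.

The top of the climb comes next. The climb to this saddle point comes out as a barrier in electronic energy above the complex of the two partners at B3LYP-D3(BJ)/def2-SVP in the gas phase that comes to 16.8 kcal/mol. Beside it stands a barrier in electronic energy above the complex of the two partners at ωB97M-V/def2-TZVP//B3LYP-D3(BJ)/def2-SVP in the gas phase that comes to 18.8 kcal/mol.

Its position on the path remains to be placed. The transition state comes at 35% of the stretch of the path in which the bonds change, and judged by how far the bond changes have come, the transition state is early.

Past the saddle point, the same two pairs of atoms are again the ones to read, now on the way to the ring. 50% into the stretch of the path in which the bonds change, the electronic energy at B3LYP-D3(BJ)/def2-SVP in the gas phase stands at 11.4 kcal/mol above the complex of the two partners; C9-C5 is 1.95 Å long (bond order 0.61), C1-O6 is 1.88 Å long (0.46).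

That leaves the question of sequence for the two new bonds, taken over the whole stretch. C9-C5 reaches half of its change at 43% of the stretch of the path in which the bonds change, and C1-O6 reaches half of its change at 53% of that stretch.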